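As drawn in `[CH2:6]=[CH:5][C@@H:2](Cc1ccccc1)[O:3][C:8]#[N:7]`, the reacting carbon C2 carries four groups: a hydrogen, a benzyl group, a vinyl group and the oxygen O3. The vinyl group is made of C5, which bears one hydrogen, and C6, a methylene end that bears two. O3 links C2 to the cyano group, in which C8 is joined to N7 by a triple bond. The phenyl ring stands on the methylene carbon of the benzyl group, one atom away from C2, and none of its carbons is labelled as reacting. C2 is the one stereogenic centre of the molecule. With labels, the reactant reads `c1ccc(C[C@H:2]([CH:5]=[CH2:6])[O:3][C:8]#[N:7])cc1`.

Six atoms take part, and they lie along one open chain in the order N7, C8, O3, C2, C5, C6. The two ends of that chain, N7 and C6, share no bond in the reactant. In this step, N7-C6 forms and O3-C2 breaks, and the reacting atoms form a ring of six atoms at the transition state. In the same step, C8-O3 rises to a double bond, C2-C5 rises to a double bond, C5-C6 drops to a single bond, and N7-C8 goes from a triple to a double bond. The whole change is written `c1ccc(C[C@H:2]([CH:5]=[CH2:6])[O:3][C:8]#[N:7])cc1>>c1ccc(C/[CH:2]=[CH:5]\[CH2:6][N:7]=[C:8]=[O:3])cc1`.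

The product, `[O:3]=[C:8]=[N:7][CH2:6]/[CH:5]=[CH:2]\Cc1ccccc1`, is again an open chain carrying the phenyl ring. C2 keeps its hydrogen and the benzyl group, and it is no longer stereogenic: it is now one carbon of the double bond to C5, drawn in the Z form, with the benzyl group and C6 on the same side. C5 keeps its one hydrogen. C6 is still a methylene, now standing between C5 and N7. C8 still stands between N7 and O3, joined to each by a double bond, and O3, which carried C2 in the reactant, is now the terminal atom of the chain.

A card of this reaction's class is counted over 48 reactions that we have computed ourselves, each with a path that joins its two ends; each is, as drawn, a [3,3]-sigmatropic rearrangement of an allylic cyanate or thiocyanate to an isocyanate or isothiocyanate; all of them are computed here along the path that forms the new stereogenic double bond in the (Z) form, and start from an allyl cyanate or allyl thiocyanate. The level is ωB97M-V/def2-TZVP//B3LYP-D3(BJ)/def2-SVP in the gas phase, the energies are electronic, and a barrier counts from the minimum at the reactant end of the path. The card's barriers have a median of 17.6 kcal/mol; eight of ten lie between 14.2 kcal/mol and 19.8 kcal/mol. Tried on its own members, each left out in turn, the median of the others misses the calculated barrier by 2.0 kcal/mol on the mean; 67% of these estimates lie within two kcal/mol. Left out in its turn, this reaction is given 17.6 kcal/mol. Calculated, the barrier is 18.1 kcal/mol. Among the card's barriers this one lies inside the span that holds eight of ten. The estimate missed by 0.5 kcal/mol, too low; that is smaller than the card's mean error of 2.0 kcal/mol. At the saddle point, for N7-C6 eight of ten of the card's reactions have 2.40 Å to 2.65 Å, the card estimates 2.56 Å, and the calculation gives 2.44 Å; for O3-C2 eight of ten of the card's reactions have 1.97 Å to 2.13 Å, the card estimates 2.04 Å, and the calculation gives 2.06 Å. Judged by how far the bond changes have come, the transition state is early.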